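Two bonds have to be made in `Clc1ccccc1[C:5]([CH:9]=[C:8]=[O:1])=[O:4].C[C:10]#[C:2]C>>C[c:10]1[o:4][c:5](-c2ccccc2Cl)[cH:9][c:8](=[O:1])[c:2]1C`: O4-C10 and C8-C2. The drawing marks no bond as broken outright. As drawn, from left to right, this step is a [4+2] cycloaddition of an alpha-oxoketene with an alkyne to a 4H-pyran-4-one.

I read the ring next. O4, C5, C9, C8, C2 and C10 close a ring of six atoms in `C[c:10]1[o:4][c:5](-c2ccccc2Cl)[cH:9][c:8](=[O:1])[c:2]1C`. C8 keeps O1 outside that ring. C5 keeps the chlorophenyl group, and C10 and C2 each keep a methyl group. Now the bookkeeping of the other bonds. O4 carries a double bond to C5 in `[O:1]=[C:8]=[CH:9][C:5](=[O:4])c1ccccc1Cl`, and O4-C5 drops to a single bond. C5-C9 rises to a double bond. C9-C8 drops to a single bond. C10-C2 drops to a double bond. That settles the connectivity, and I move on.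

Three questions are open. How high is the saddle point between these two sides? What energy separates the two sides? How far does each number differ from level to level?

I fix the structures before I touch an energy. The saddle point and the minima on both sides were optimised at B3LYP-D3(BJ)/def2-SVP in the gas phase. Every other level I take is a single point on those structures.

What follows is electronic energy at B3LYP-D3(BJ)/def2-SVP in the gas phase wherever nothing else is named, with each barrier counted from the separated molecules. The saddle point stands at a barrier of 13.4 kcal/mol in electronic energy above the separated molecules at B3LYP-D3(BJ)/def2-SVP in the gas phase. Between the two sides the calculation finds a -60.9 kcal/mol reaction energy in electronic energy between the separate, relaxed molecules of the two sides at B3LYP-D3(BJ)/def2-SVP in the gas phase.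

Next I keep the same functional and change the basis set. The saddle point now carries a barrier of 11.3 kcal/mol in electronic energy above the separated molecules at B3LYP-D3(BJ)/6-31G(d)//B3LYP-D3(BJ)/def2-SVP in the gas phase. For the two sides I write down a -61.8 kcal/mol reaction energy in electronic energy between the separate, relaxed molecules of the two sides at B3LYP-D3(BJ)/6-31G(d)//B3LYP-D3(BJ)/def2-SVP in the gas phase. Going from B3LYP-D3(BJ)/def2-SVP to B3LYP-D3(BJ)/6-31G(d)//B3LYP-D3(BJ)/def2-SVP, in electronic energy in the gas phase, lowers the barrier, counted from the separated molecules, by 2.0 kcal/mol.

The remaining level differs in functional and in basis set at once. I take it on the same structures. The two sides now come to a -54.9 kcal/mol reaction energy in electronic energy between the separate, relaxed molecules of the two sides at M06-2X/def2-TZVP//B3LYP-D3(BJ)/def2-SVP in the gas phase. The saddle point carries a barrier of 21.9 kcal/mol in electronic energy above the separated molecules at M06-2X/def2-TZVP//B3LYP-D3(BJ)/def2-SVP in the gas phase. Going from B3LYP-D3(BJ)/def2-SVP to M06-2X/def2-TZVP//B3LYP-D3(BJ)/def2-SVP, in electronic energy in the gas phase, raises the barrier, counted from the separated molecules, by 8.6 kcal/mol.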